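Bonds to account for in `O=[C:5]1[CH2:4][C@@:7](c2ccccn2)(C(F)(F)F)[O:3]1>>O=[C:5]=[CH2:4].FC(F)(F)[C:7](c1ccccn1)=[O:3]`: C4-C7 breaks and O3-C5 breaks.

The step drawn here, read from left to right, is a [2+2] cycloreversion of a beta-lactone to a ketene and a carbonyl compound.

Note to self: no pair of atoms on the right is bonded that was unbonded on the left, so the step makes no new connection. The new features are two double bonds between atoms already joined: C4-C5 rises to a double bond, and C7-O3 rises to a double bond.

The left side is one molecule, `O=[C:5]1[CH2:4][C@@:7](c2ccccn2)(C(F)(F)F)[O:3]1`, built on a four-membered ring. Its ring atoms are C5, C4, C7 and O3, bonded in that order, with O3 closing back onto C5. C5 is the lactone carbonyl carbon, with a double-bonded oxygen outside the ring, and O3 is the ring oxygen. C4 is a methylene carbon. C7 carries two substituents outside the ring: a trifluoromethyl group and a pyridine ring, attached through the carbon next to the pyridine nitrogen. C7 is also the one stereocentre in the drawing.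

The right side is two separate molecules, with C4 and C5 in one and C7 and O3 in the other. `[CH2:4]=[C:5]=O` is the ketene, in which C5 has double bonds to C4 and to its oxygen, and C4 is a methylene end. `[O:3]=[C:7](c1ccccn1)C(F)(F)F` is a ketone, with C7 as its carbonyl carbon and O3 as its carbonyl oxygen. C7 has three neighbours there, the trifluoromethyl group and the pyridine ring among them, and the ketone is drawn with no stereocentre.

Both levels are run on one set of geometries, from B3LYP-D3(BJ)/def2-SVP; by reaction energy is meant the difference between the separate, relaxed molecules of the two sides; the energies are electronic, in the gas phase.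

This step's reaction energy is 33.2 kcal/mol at B3LYP-D3(BJ)/def2-SVP and 26.6 kcal/mol at B3LYP-D3(BJ)/def2-TZVP: a shift of -6.6 kcal/mol.

In this class, with 167 steps counted, shifts run from -7.3 kcal/mol to -5.4 kcal/mol in eight cases of ten, with a median of -5.9 kcal/mol; among those counted, this step lies inside that span.

For a further step of this class, the class's rule gives its reaction energy at B3LYP-D3(BJ)/def2-TZVP as the one at B3LYP-D3(BJ)/def2-SVP less 5.9 kcal/mol, give or take 1.4 kcal/mol, as far as that span reaches from the median; it is the shift's spread that the margin measures: how near either level comes to the true value is another matter.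

This step by the rule: 33.2 kcal/mol less 5.9 kcal/mol comes to 27.3 kcal/mol; at B3LYP-D3(BJ)/def2-TZVP the calculation gives 26.6 kcal/mol, a gap of 0.7 kcal/mol, inside the margin. On the same geometries the more reliable ωB97M-V/def2-TZVP gives this step a reaction energy of +34.5 kcal/mol.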